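A: The step: `N1=C(S[C@H]([CH:5](C)C)C1=O)Nc1cccc2cnccc12.c12ccccc1C([N:8](C2=O)[O:7])=O>>n1ccc2c(c1)cccc2NC1S[C@@H](C(=O)N=1)[C:5](C)C.C1(=O)[N:8](C(c2ccccc21)=O)[OH:7]`. The forecaster thought that the oxygen radical centre O7 should take H5 from C5.

B: What did it have to go on?

A: The forecaster was given the structures, the bonds that change, the method and the questions, but no number.

B: What did it make of the radical left on C5?

A: The forecaster reasoned that C5 would have no direct conjugation with anything. It expected the carbonyl and the sulfur on the neighbouring ring carbon to draw a little electron density from C5-H5. That should slightly disfavour attack by an electrophilic oxyl.

B: And the look of the transition state?

A: The forecaster reasoned that H5-O7 would be noticeably weaker than C5-H5. That should point to a somewhat late transition state. It expected C5-H5 to be stretched well beyond its normal length and H5-O7 to be fairly developed. It also expected H5 to sit nearer O7 than C5.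

B: What did it weigh for the barrier?

A: The forecaster pictured the two partners as held by contacts between their aromatic and polar groups. It expected part of that binding to be lost at a tight transition state. That loss would add to the apparent barrier. It also judged that an electronic energy would contain no zero-point lowering.

B: Now the calculation. What kind of step is this, and what is the setting?

A: The drawing shows a hydrogen atom transfer to the phthalimide N-oxyl radical. The measure is gas-phase electronic energy, from the complex of the two partners. The origin of the energies and geometries is the neural network potential OrbMol v2. The potential imitates ωB97M-V/def2-TZVPD. A small network taught on like steps at the potential's target DFT level adjusted the electronic energies and left the geometries unchanged.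

B: Begin with the bond that breaks.

A: The reactant has a C5-H5 distance of 1.10 Å at the start of the path. The saddle point shows C5-H5 at 1.32 Å. The guess of 1.32 Å for C5-H5 proved right to the printed digit.

B: And the bond that forms?

A: The saddle point has H5-O7 of length 1.23 Å at the transition state. The guess of 1.19 Å for H5-O7 came out 0.04 Å too short. The product then has H5-O7 at 0.98 Å at the product end of the path.

B: Does the bond between N8 and O7 respond?

A: For that bond the calculation shows N8-O7 at 1.25 Å in the path's first minimum, N8-O7 at 1.33 Å in the transition state and N8-O7 at 1.36 Å in the path's last minimum.

B: What does the whole step cost?

A: The two sides differ by a reaction energy of 13.6 kcal/mol between the path's two minima, the products staying together as one complex.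

B: And how high is the climb?

A: The transfer of H5 faces a 24.8 kcal/mol barrier. The blind guess of 17.0 kcal/mol for the barrier proved 7.8 kcal/mol too low. The start is one located arrangement of the partners, in one conformer, which need not be the lowest. The electronic energies contain no zero-point energy, while a hydrogen moves in this step. A hydrogen bond that is not drawn joins a hydrogen on nitrogen that stays on its atom to a carbonyl oxygen (two bonds from N8) at all three points.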